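Student: How high is the barrier of this fragmentation, and how does the number move when the level of theory is changed?

Tutor: Begin with the bonds. In `N[CH:8]([OH:4])[CH2:9]C[CH:2]=[O:3]` two bonds have to be made and two have to go: C9-C2 forms, O3-H4 forms, C8-C9 breaks, and O4-H4 breaks. Read the consequences off the drawing. C8 carries the amino group and the hydroxyl oxygen O4. Once C8 is cut off from C9 and O4 has given up H4, what is left is `N[CH:8]=[O:4]`, in which C8-O4 rises to a double bond. On the other side, C9 is joined to C2 through one further methylene carbon, so the new bond closes a ring of three carbons. The aldehyde oxygen O3 takes up H4, C2-O3 drops to a single bond, and the second product is `[OH:3][CH:2]1C[CH2:9]1`. At the saddle point the reacting atoms H4, O3, C2, C9, C8 and O4 form a ring of six atoms.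

Now the questions. What does it cost to reach that saddle point? And what do other levels give for the same step? One convention is needed here: barriers are counted from the minimum at the reactant end of the path; unless something else is named they are given in electronic energy, in the gas phase, at B3LYP-D3(BJ)/def2-SVP. The saddle point and the minima on both sides of it were optimised there, and every other level is a single point on those geometries.

Take the levels one functional after another. For the climb the calculation gives this result: with the saddle point and the minima on both sides kept as optimised at B3LYP-D3(BJ)/def2-SVP, the barrier in electronic energy above the minimum at the reactant end of the path in the gas phase comes to 47.7 kcal/mol at B3LYP/def2-SVP, 49.8 kcal/mol at M06-2X/def2-TZVP, 52.1 kcal/mol at ωB97M-V/def2-TZVP and 47.7 kcal/mol at B3LYP-D3(BJ)/def2-SVP.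

The reaction energies come next. The geometry's own level gives a reaction energy of 1.1 kcal/mol in electronic energy between the minima at the two ends of the path at B3LYP-D3(BJ)/def2-SVP in the gas phase. The calculation then gives a reaction energy of -1.3 kcal/mol in electronic energy between the minima at the two ends of the path at B3LYP/def2-SVP//B3LYP-D3(BJ)/def2-SVP in the gas phase. Next comes a reaction energy of 1.7 kcal/mol in electronic energy between the minima at the two ends of the path at M06-2X/def2-TZVP//B3LYP-D3(BJ)/def2-SVP in the gas phase. The remaining level gives a reaction energy of 3.2 kcal/mol in electronic energy between the minima at the two ends of the path at ωB97M-V/def2-TZVP//B3LYP-D3(BJ)/def2-SVP in the gas phase.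

Now the shifts of the barrier, in the same order of levels. According to the calculation, going from B3LYP-D3(BJ)/def2-SVP to B3LYP/def2-SVP//B3LYP-D3(BJ)/def2-SVP, in electronic energy in the gas phase, moves the barrier, counted from the minimum at the reactant end of the path, by 0.0 kcal/mol, which counts as about the same. Then, going from B3LYP-D3(BJ)/def2-SVP to M06-2X/def2-TZVP//B3LYP-D3(BJ)/def2-SVP, in electronic energy in the gas phase, raises the barrier, counted from the minimum at the reactant end of the path, by 2.1 kcal/mol. Finally, going from B3LYP-D3(BJ)/def2-SVP to ωB97M-V/def2-TZVP//B3LYP-D3(BJ)/def2-SVP, in electronic energy in the gas phase, raises the barrier, counted from the minimum at the reactant end of the path, by 4.4 kcal/mol.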